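Question: for the addition of `N#CC[N:6]=[N+:7]=[N-:9]` to `[CH:8]#[C:4]C(=O)N(C)C` that gives `CN(C)C(=O)c1cnnn1CC#N`, how high is the barrier, how long are the two new bonds at the saddle point, and where on the way from reactants to product does that saddle point lie?

The forecaster thought at once of a cycloaddition in which the three nitrogen atoms of the azide add across the triple bond. It reasoned that both new bonds would form in a single transition state, and that no intermediate would lie between the reactants and the ring. The forecaster assumed that the dimethylamide group on C4 draws electron density out of the triple bond, so that the alkyne would take up electrons and the azide would give them. The forecaster mistook N9 for the nucleophilic end of the azide, which is in fact the substituted nitrogen N6, and it judged C8 to be the end of the alkyne that would accept electrons more readily. The cyanomethyl group on N6 was expected to temper the azide somewhat, and the forecaster thought that this would leave the rest of the argument untouched. N9-C8 should therefore be the shorter of the two forming bonds at the transition state, and N6-C4 was expected to be the longer one. The forecaster argued that N6-C4 would also be kept long because both of its atoms carry a substituent. On the barrier, the forecaster reasoned that thermal additions of this kind would be slow at room temperature. It thought that the free energy would also have to pay for the freedom of motion that two separate molecules give up on joining, and that the dimethylamide group would help a little. As both forming bonds should still be long, the forecaster pictured a saddle point that would be like neither the reactants nor the product, and its guess on position was central.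

Now to the structures and the calculation. To fix the names, partner A is `N#CC[N:6]=[N+:7]=[N-:9]`, which bears N6, N7 and N9, and partner B is `[CH:8]#[C:4]C(=O)N(C)C`, which bears C4 and C8. As drawn, N6 carries the cyanomethyl group and C4 carries the dimethylamide group, while C8 carries a hydrogen atom. N6-C4 forms and N9-C8 forms, and with these two new bonds a five-membered ring is made.

The geometry comes before the energies. The optimised saddle point has N6-C4 measuring 2.20 Å at the transition state. For this bond, the forecast of 2.30 Å for N6-C4 came out 0.10 Å too long, which counts as a hit. The other contact appears as N9-C8 measuring 2.12 Å. The forecast of 2.15 Å for N9-C8 came out 0.03 Å too long, which counts as a hit. For scale, the finished ring has N6-C4 measuring 1.37 Å at the product end of the path and N9-C8 measuring 1.36 Å.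

The next thing to ask is how high the saddle point lies. A convention is needed here: unless something else is named, an energy here is a free energy (low modes after Grimme, 1 atm) at ωB97M-V/def2-TZVP on geometries from B3LYP-D3(BJ)/def2-SVP in the gas phase, and a barrier is counted from the separated molecules. Splitting the electronic barrier into its parts, the 21.8 kcal/mol of electronic energy to distort partner A, the 6.6 kcal/mol of electronic energy to distort partner B and the electronic interaction energy of -20.7 kcal/mol between them add up to the barrier of 7.7 kcal/mol in electronic energy above the separated molecules at B3LYP-D3(BJ)/def2-SVP in the gas phase. The quantity asked for in the question is a 29.1 kcal/mol barrier in free energy (low modes after Grimme, 1 atm) above the separated molecules at ωB97M-V/def2-TZVP//B3LYP-D3(BJ)/def2-SVP in the gas phase. Set against that value, the blind forecast of 29.0 kcal/mol for the barrier in free energy (low modes after Grimme, 1 atm) above the separated molecules at ωB97M-V/def2-TZVP//B3LYP-D3(BJ)/def2-SVP in the gas phase came out 0.1 kcal/mol too low, which counts as a hit. Beyond the saddle point, the calculation finds a reaction energy in free energy (low modes after Grimme, 1 atm) between the separate, relaxed molecules of the two sides at ωB97M-V/def2-TZVP//B3LYP-D3(BJ)/def2-SVP in the gas phase that comes to -57.7 kcal/mol.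

What remains is the position of the saddle point along the way, which is read from bond orders. On their meaning, the charges are IAO charges and the bond orders are of Wiberg's kind, in the IAO basis, at B3LYP-D3(BJ)/def2-SVP. The two new bonds appear as N6-C4 with a bond order of 0.25 at the transition state and N9-C8 with a bond order of 0.34. Within the partners, the analysis shows N7-N9 with a bond order of 2.12 and C4-C8 with a bond order of 2.50. Expressed as progress, the two forming bonds have made 22% of their change in bond order on average. Regarding the position, the blind forecast that the transition state would be central does not hold: the saddle point is early.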